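`Fc1cccc([C:9]#[N+:2][O-:4])c1.CO[C:7]#[C:8]C`

Notes on one cycloaddition and four alkynes, read off the drawings before any number. The partner that stays fixed is `[O-:4][N+:2]#[C:9]c1cccc(F)c1`. C9 is triple-bonded to N2, N2 carries the formal plus and is bonded to O4, and O4 carries the formal minus. C9 also holds a phenyl ring with a fluorine in the meta position. The other partner is always an alkyne with a methyl group on C8 and the varied group on C7. There are four of them: `CC#COC` with a methoxy group, `CC#CCO` with a hydroxymethyl group, `CC#CBr` with a bromine, and `CC#CC(F)(F)F` with a trifluoromethyl group.

The methoxy case in full, labels included: `Fc1cccc([C:9]#[N+:2][O-:4])c1.CO[C:7]#[C:8]C>>CO[c:7]1[o:4][n:2][c:9](-c2cccc(F)c2)[c:8]1C`. The same labels serve all four members. Two bonds form, C9-C8 and O4-C7, and at the transition state the reacting atoms make a ring of five atoms. The drawn product is an isoxazole, a ring of five in which O4 is bonded to N2, N2 to C9, C9 to C8, C8 to C7, and C7 back to O4. So in every member the methyl-bearing carbon meets the carbon end of the dipole, and the carbon with the varied group meets the oxygen end. C9 keeps its fluorophenyl ring, C8 keeps its methyl group, and C7 keeps the varied group right beside the ring oxygen.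

The variation therefore touches one of the two alkyne carbons directly, and the atom attached to C7 sorts the members as drawn. Methoxy and bromo put a heteroatom straight onto C7: oxygen in the one, bromine in the other. Hydroxymethyl and trifluoromethyl put a carbon there, with the oxygen or the three fluorines one atom further out. Nothing changes at C8 or on the dipole across the four.

What would one expect from the structures alone? The forecaster reasoned that the group on C7 would order the barriers through the polarity and orbital energies of the triple bond. The forecaster assumed that the carbon end of the dipole would be the electrophilic one and the oxygen end the nucleophilic one. The forecaster expected the trifluoromethyl member to have the lowest barrier because strong inductive withdrawal should leave C7 electron-poor for O4 and shrink the orbital gap, though it was probably mistaken about C7, since a trifluoromethyl group usually makes the far carbon, here C8, the electron-poor end. The forecaster reasoned that the methoxy lone pair would push density onto C8 for the attack on C9, and that this member would sit slightly above the trifluoromethyl one. The forecaster judged that bromine would be a weaker perturbation and expected that member to land in between. The forecaster thought that the hydroxymethyl group would leave the alkyne nearly unactivated, and it expected the highest barrier there. Put in a line, the forecaster expected that the barriers would rise from trifluoromethyl through methoxy and bromo to hydroxymethyl.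

Now the calculation. For everything below, unless something else is named, an energy here is an electronic energy at ωB97M-V/def2-TZVP on geometries from B3LYP-D3(BJ)/def2-SVP in the gas phase and a barrier is counted from the separated molecules.

On the sequence of barriers: the blind forecast that the barriers would rise in the order the trifluoromethyl member, the methoxy member, the bromo member and the hydroxymethyl member does not hold: in rising order of the barrier in electronic energy above the separated molecules at ωB97M-V/def2-TZVP//B3LYP-D3(BJ)/def2-SVP in the gas phase: the hydroxymethyl member, 13.7 kcal/mol; the methoxy member, 15.3 kcal/mol, and the trifluoromethyl member, 15.5 kcal/mol, about the same; the bromo member, 17.9 kcal/mol. The calculation has a range of 4.2 kcal/mol between the lowest and the highest value of the barrier in electronic energy above the separated molecules at ωB97M-V/def2-TZVP//B3LYP-D3(BJ)/def2-SVP in the gas phase in the series.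

First quantity to set beside those barriers: the reaction energy. In rising order of the reaction energy in electronic energy between the separate, relaxed molecules of the two sides at ωB97M-V/def2-TZVP//B3LYP-D3(BJ)/def2-SVP in the gas phase: the methoxy member, -93.5 kcal/mol; the bromo member, -85.3 kcal/mol; the hydroxymethyl member, -82.9 kcal/mol; the trifluoromethyl member, -81.4 kcal/mol. Does the reaction energy go along with the barrier here? Among the four members, in three of the five pairs that differ in both, the lower barrier in electronic energy above the separated molecules at ωB97M-V/def2-TZVP//B3LYP-D3(BJ)/def2-SVP in the gas phase goes with the higher reaction energy between the separate, relaxed molecules of the two sides, in the other two with the lower: the two do not go one way together.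

How far has each forming bond come at the transition state? For this part, by bond order is meant the Wiberg bond order in the IAO basis, at B3LYP-D3(BJ)/def2-SVP. With the bromo alkyne as partner, C9-C8 stands at 20% of its change in bond order at the transition state of the bromo member, and O4-C7 stands at 18% of its change in bond order. C9-C8 and O4-C7 are about equally far along at the transition state of the bromo member. With the trifluoromethyl alkyne, C9-C8 stands at 21% of its change in bond order at the transition state of the trifluoromethyl member, and O4-C7 stands at 19% of its change in bond order. C9-C8 and O4-C7 are about equally far along at the transition state of the trifluoromethyl member. With the hydroxymethyl alkyne, C9-C8 stands at 23% of its change in bond order at the transition state of the hydroxymethyl member, and O4-C7 stands at 17% of its change in bond order. With the methoxy alkyne, C9-C8 stands at 21% of its change in bond order at the transition state of the methoxy member, and O4-C7 stands at 13% of its change in bond order. The transition state is early in all four members.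

Distances next, one forming bond at a time, starting on the oxygen side. In rising order of the length of O4-C7 at the transition state: the trifluoromethyl member, 2.23 Å; the bromo member, 2.30 Å; the hydroxymethyl member, 2.38 Å; the methoxy member, 2.50 Å. Does the O4-C7 distance go along with the barrier? Among the four members, in three of the five pairs that differ in both, the lower barrier in electronic energy above the separated molecules at ωB97M-V/def2-TZVP//B3LYP-D3(BJ)/def2-SVP in the gas phase goes with the longer O4-C7 distance at the transition state, in the other two with the shorter: the two do not go one way together.

Now the carbon-carbon side. The optimised structures have a C9-C8 distance of 2.20 Å at the transition state of the hydroxymethyl member and a C9-C8 distance of 2.23 Å at the transition state of the methoxy member. The remaining two have a C9-C8 distance of 2.26 Å at the transition state of the trifluoromethyl member and a C9-C8 distance of 2.27 Å at the transition state of the bromo member. And the C9-C8 distance at the transition state, does it go along with the barrier? Among the four members, in every pair that differs in both, the lower barrier in electronic energy above the separated molecules at ωB97M-V/def2-TZVP//B3LYP-D3(BJ)/def2-SVP in the gas phase goes with the shorter C9-C8 distance at the transition state; in two further pairs the barrier differs though that distance does not.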